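How high is the barrier in this step, with a ring radical and an alkene as the partners?

The step as drawn is `O(C(=O)[C@H](C[C:4](=[CH2:5])C(=O)OCC)O)CC.C1CCC[CH:6]C1>>[CH:6]1([CH2:5][C:4](C(OCC)=O)C[C@H](O)C(OCC)=O)CCCCC1`

As drawn, the step is an addition of a carbon radical at the methylene carbon of an alkene that bears a carbonyl group.

Start with what the structures show. C6 is a carbon of the six-membered ring of the cyclohexyl radical, and it carries the unpaired electron. C5 is the methylene end of the double bond in the substrate, with two hydrogens on it. C4, the other alkene carbon, bears an ester group and a methylene link. That link joins C4 to the carbon with the hydroxyl group and the second ester group. One bond forms, C5-C6, and no bond breaks. C5-C4 falls to a single bond. In the product the unpaired electron sits on C4, beside its ester group.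

Two questions about geometry are open. How far apart are C5 and C6 in the transition structure? How far has C5-C4 stretched there, measured against the reactant?

The transition state has C5-C6 measuring 2.33 Å at the saddle point, with C5-C4 of length 1.35 Å in the transition structure. Against that, the reactant has a C5-C4 distance of 1.33 Å at the reactant end of the path. The product has C5-C6 at 1.54 Å at the product end, with C5-C4 of length 1.49 Å at the path's product end.

Now the energy of reaching that transition state. For the energies, counting starts at the complex of the two partners, in gas-phase electronic energy. OrbMol v2 (a neural network potential) yielded both geometries and energies. This step has a 3.4 kcal/mol barrier. Just one starting arrangement and conformer of the partners was followed.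

And what separates the two sides of the step? The computation finds a reaction energy of -29.0 kcal/mol from one end of the path to the other. The potential mimics ωB97M-V/def2-TZVPD.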